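Let us start with what is on the board. In `O=[C:8]=[CH:6]F` the carbon C8 carries a doubly bonded oxygen and a double bond to C6, and C6 carries the fluorine and one hydrogen. In `COC(=O)OC[CH:7]=[O:3]` the carbon C7 is double-bonded to O3 and carries one hydrogen and a methylene group, and that methylene leads through an oxygen to the carbonate group. The fluorine sits directly on a reacting atom; the carbonate group is joined to C7 only through that methylene. The bonds are easy to read off. C6-C7 forms and C8-O3 forms, while C6-C8 drops to a single bond and C7-O3 drops to a single bond. We draw the product, `COC(=O)OC[C@H]1OC(=O)[C@H]1F`, and count a four-membered ring with an exocyclic carbonyl.

What should happen when these two molecules meet? Before any number, we take up the reasoning of a forecaster. The forecaster reasoned that C8 would be strongly electrophilic and that the fluorine on C6 would make it still poorer in electrons. It reasoned that O3 with its lone pairs would be the natural first partner for C8. The forecaster expected C8-O3 to change before C6-C7, with C6 expected to swing onto C7 only afterwards. The forecaster argued that no solvent would be there to stabilise a zwitterion, so it expected a path in one stage. The forecaster judged this ring closure to be demanding because the orthogonal approach would give poor overlap; it also expected a central transition state.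

Now we follow the path from the reactant end. For all that comes next, the level is B3LYP-D3(BJ)/def2-SVP in the gas phase and the energies are given in electronic energy, unless something else is named; a barrier is counted from the complex of the two partners. Bond orders are Wiberg bond orders in the IAO basis. We mark the gaps between C6 and C7 and between C8 and O3 at a point near the reactant end. In the calculation, at 2% of the stretch of the path in which the bonds change the electronic energy at B3LYP-D3(BJ)/def2-SVP in the gas phase is 10.8 kcal/mol above the complex of the two partners, with C6-C7 at 2.60 Å (bond order 0.05), C8-O3 at 2.31 Å (0.07).

We move along to the saddle point. Where on the path does it lie? The transition state comes at 29% of the stretch of the path in which the bonds change. As for its position, the blind forecast that the transition state would be central does not hold: judged by how far the bond changes have come, the transition state is early.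

How high is that saddle point? The computed climb comes out as a barrier of 17.6 kcal/mol in electronic energy above the complex of the two partners at B3LYP-D3(BJ)/def2-SVP in the gas phase. Beside it we write a barrier of 19.3 kcal/mol in electronic energy above the complex of the two partners at ωB97M-V/def2-TZVP//B3LYP-D3(BJ)/def2-SVP in the gas phase. The blind forecast of 30.0 kcal/mol for the barrier in electronic energy above the complex of the two partners at B3LYP-D3(BJ)/def2-SVP in the gas phase came out 12.4 kcal/mol too high.

Next on the board is the question of the two new bonds. Do they change in concert or one after the other? C6-C7 is half changed at 42% of the stretch of the path in which the bonds change, and C8-O3 is half changed at 43% of that stretch. The blind forecast that C8-O3 would change before C6-C7 along the path stays open: the calculation does not settle it. The overall shape of the path is the remaining point on our list: the forecast that the path would run in one stage holds: the path runs in one stage.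

We finish at the product end and mark the same two gaps again. On the computed path, at 98% of the stretch of the path in which the bonds change the electronic energy at B3LYP-D3(BJ)/def2-SVP in the gas phase is 22.4 kcal/mol below the complex of the two partners, with C6-C7 at 1.61 Å (bond order 0.92), C8-O3 at 1.40 Å (0.96).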